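`CC(=O)N[CH2:9][CH2:8][N+:2](C)(C)[O-:3]`

The bonds to settle are H9-O3, H9-C9 and C8-N2, with their heavy atoms labelled in the reaction as drawn: `CC(=O)N[CH2:9][CH2:8][N+:2](C)(C)[O-:3]>>CC(=O)N[CH:9]=[CH2:8].C[N:2](C)[OH:3]`. As drawn, from left to right, this step is a Cope elimination.

On the left stands one molecule, an amine oxide. Its nitrogen, N2, carries two methyl groups, the oxygen O3 and the carbon C8. N2 bears a positive formal charge and O3 a negative one. C8 is a methylene group joined to C9, a second methylene group, and H9 is one of the two hydrogens on C9. C9 is also bonded to the nitrogen of an acetamide, and that nitrogen carries an acetyl group and one hydrogen.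

On the right stand two neutral molecules. H9-O3 forms, H9-C9 breaks and C8-N2 breaks, and C9-C8 rises to a double bond. One product is an acetamide whose nitrogen carries a vinyl group: C9 holds one hydrogen and the amide nitrogen, and C8 is the methylene end of the double bond. The other product is dimethylhydroxylamine, in which N2 holds two methyl groups and O3, and O3 holds the former H9. N2 and O3 are both neutral there.

Electronic energies in the gas phase are used throughout; both levels are run on one set of geometries, from B3LYP-D3(BJ)/def2-SVP; by reaction energy is meant the difference between the separate, relaxed molecules of the two sides. At M06-2X/def2-TZVP this step's reaction energy is 9.1 kcal/mol; at ωB97M-V/def2-TZVP it is 8.9 kcal/mol, a shift of -0.2 kcal/mol. Among the 61 steps counted for this class, the median shift is -0.4 kcal/mol, with eight of ten between -0.8 kcal/mol and 0.0 kcal/mol; this step, one of those counted, lies inside that span. For a further step of this class, take 0.4 kcal/mol off the value at M06-2X/def2-TZVP, and the result estimates its reaction energy at ωB97M-V/def2-TZVP, give or take 0.4 kcal/mol, as far as that span reaches from the median; the margin is on the shift between the two levels alone, not on how accurate either level is. Worked on this step, 9.1 kcal/mol less 0.4 kcal/mol makes 8.7 kcal/mol; at ωB97M-V/def2-TZVP the calculation gives 8.9 kcal/mol; the difference, 0.2 kcal/mol, is inside the margin.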